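The bonds to make and break in `CC/[CH:3]=[N+:2](/C)[CH2-:6].CO[C:9]#[CH:4]>>CC[C@H:3]1[N:2](C)[CH2:6][CH:4]=[C:9]1OC`: C3-C9 and C6-C4 form, and no bond is lost outright, while C3-N2 drops to a single bond and C9-C4 drops to a double bond. Now the molecules, as drawn. One is a three-atom chain, C3, N2 and C6, with two formal charges on it. N2 is positive, carries a methyl group and is double-bonded to C3. C3 has one hydrogen and an ethyl group. C6 is a negatively charged methylene end. The other molecule is a small alkyne: C4 is its terminal carbon, with a hydrogen, and C9 is the carbon with a methoxy group on it. What is new in the product is a five-membered ring of N2, C3, C9, C4 and C6, with both formal charges gone. N2 is a neutral ring nitrogen, C6 a ring methylene, and C3 a stereocentre. C9 and C4 are now the two alkene carbons of the ring, each with one substituent or hydrogen of its own.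

A card (a summary in numbers, counted over reactions of one class) of this reaction's class rests on 33 reactions that we have computed ourselves; each is, as drawn, a 1,3-dipolar cycloaddition of an azomethine ylide to an alkyne; these reactions all pair an azomethine ylide with a terminal alkyne; for each the path counted is the one that bonds the substituted carbon of the alkyne to the substituted carbon end of the dipole and takes the dipole in the form with the group on its substituted carbon end trans to its N-methyl group; in all they have 8 to 11 non-hydrogen atoms. Energies are electronic energies at ωB97M-V/def2-TZVP//B3LYP-D3(BJ)/def2-SVP in the gas phase; a barrier counts from the separated molecules. 1.0 kcal/mol is the card's median barrier, and -1.0 kcal/mol to 3.8 kcal/mol holds eight of ten of its barriers; where a barrier bears a minus sign the saddle point lies below the separated molecules. As an estimate for a member left out, the median of the others has a mean absolute error of 1.9 kcal/mol; for 58% of the members it lies within two kcal/mol. For this reaction, left out of the count, the card says 0.9 kcal/mol. For this reaction the calculation gives a barrier of 1.2 kcal/mol. Among the card's barriers this one lies inside the span that holds eight of ten. By 0.3 kcal/mol the estimate is too low: a miss smaller than the card's mean error, 1.9 kcal/mol. Of the two forming bonds the card counts, in each reaction, the shorter and the longer; at the saddle point, the shorter forming bond (C3-C9 here) spans 2.29 Å to 2.53 Å over the card's middle eight tenths, is estimated at 2.44 Å and calculated at 2.41 Å; the longer forming bond (C6-C4 here) spans 2.52 Å to 2.72 Å over the card's middle eight tenths, is estimated at 2.60 Å and calculated at 2.77 Å.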